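Notes for later, on this step: `[N-:3]=[N+:5]=[O:2].CC(C)(C)[CH:6]=[C:7](C)C>>CC(C)(C)[C@H:6]1[N:3]=[N:5][O:2][C:7]1(C)C`.

On sight of these structures the forecaster thought of nitrous oxide as a reluctant dipole that would gain little from an alkene until the geometry was quite advanced. It reasoned that the molecule would be very stable and that its pi system would be polarized toward oxygen. That reluctance, it argued, should show in the barrier.

As drawn, from left to right, this step is a 1,3-dipolar cycloaddition of nitrous oxide to an alkene.

Partner A is `[N-:3]=[N+:5]=[O:2]`, which bears O2, N3 and N5, and partner B is `C[C:7](C)=[CH:6]C(C)(C)C`, which bears C6 and C7.

Reading the drawing: C6 carries the tert-butyl group and one hydrogen, C7 carries two methyl groups, and the double bond joins C6 to C7. In the other molecule N5 stands in the middle of the chain, bound to N3 and to O2. O2-C7 forms, and N3-C6 forms. O2-N5 drops to a single bond, and C7-C6 drops to a single bond. The product is a five-membered ring of C6, N3, N5, O2 and C7, with a double bond between the two nitrogens, and C6 is drawn as a stereocentre.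

The forecaster expected the three alkyl groups on the double bond to help the terminal nitrogen engage the alkene. It also expected the tert-butyl group on C6 and the two methyl groups on C7 to cost something as the ring closes. The forecaster reasoned that an estimate of the barrier should weigh these effects against each other.

The forecaster reasoned that N3 going to C6 and O2 going to C7 would point to a polarized mechanism. It pictured the nitrogen terminus attacking C6 and leaving positive character on C7 for the oxygen to capture. It expected an asynchronous transition state, with N3-C6 well along and O2-C7 lagging. The forecaster guessed a distance for each forming bond, with N3-C6 the shorter of the two. The forecaster argued that both bonds would stand roughly midway between nonbonded and bonded, and it concluded that the transition state would be central.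

Now the calculation. The path runs in one stage.

How far apart are the atoms of the forming bonds at the saddle point? The optimised structure has an N3-C6 distance of 2.04 Å at the transition state. The forecast of 2.15 Å for N3-C6 came out 0.11 Å too long, which counts as a hit. The other forming bond comes in with an O2-C7 distance of 2.14 Å. The forecast of 2.35 Å for O2-C7 came out 0.21 Å too long. For scale, the finished ring has an N3-C6 distance of 1.48 Å at the product end of the path and an O2-C7 distance of 1.46 Å.

Next, the bonding at that same point. Charges are IAO charges and bond orders are Wiberg bond orders in the IAO basis, at B3LYP-D3(BJ)/def2-SVP. The bond order of O2-C7 at the transition state, 0.28, is smaller than that of N3-C6, 0.43. Among the bonds already drawn in the two molecules, the saddle point has a bond order of 1.39 for O2-N5 at the transition state, a bond order of 1.44 for C7-C6 and a bond order of 2.08 for N3-N5.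

How much of each new bond is there by then? N3-C6 has made 44% of its change in bond order, and O2-C7 has made 32% of its change in bond order. On average the two forming bonds stand at 38% of their change in bond order, and the computed structure comes with a synchronicity of 0.84 at the transition state. The blind forecast that the transition state would be central does not hold: the transition state is early.

Which frontier pair sits closer in energy? Partner A offers the LUMO of partner A at -0.5 eV at B3LYP-D3(BJ)/def2-SVP, and partner B offers the HOMO of partner B at -6.4 eV at B3LYP-D3(BJ)/def2-SVP. The gap from the HOMO of partner B to the LUMO of partner A at B3LYP-D3(BJ)/def2-SVP, 5.9 eV, is smaller than the gap from the HOMO of partner A to the LUMO of partner B at B3LYP-D3(BJ)/def2-SVP, 9.9 eV. At the saddle point, partner A has taken up 0.21 e of charge at the transition state.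

The energy comes at the end of these notes. Energies are given in electronic energy at ωB97M-V/def2-TZVP//B3LYP-D3(BJ)/def2-SVP in the gas phase and a barrier is counted from the complex of the two partners, unless something else is named. Across the step the calculation has a reaction energy of -11.6 kcal/mol at ωB97M-V/def2-TZVP//B3LYP-D3(BJ)/def2-SVP in the gas phase, in electronic energy, between the minima at the two ends of the path.

How high is the saddle point? One set of structures, the saddle point and the minima on both sides as optimised at B3LYP-D3(BJ)/def2-SVP, gives a barrier in electronic energy above the complex of the two partners in the gas phase of 26.9 kcal/mol at B3LYP-D3(BJ)/def2-SVP, 31.2 kcal/mol at M06-2X/6-311+G(d,p), 34.4 kcal/mol at M06-2X/def2-TZVP, 31.0 kcal/mol at ωB97X-D/6-311+G(d,p) and 31.5 kcal/mol at ωB97M-V/def2-TZVP. The blind forecast of 27.0 kcal/mol for the barrier in electronic energy above the complex of the two partners at ωB97M-V/def2-TZVP//B3LYP-D3(BJ)/def2-SVP in the gas phase came out 4.5 kcal/mol too low.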